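`C[S@:7](=[O:1])[CH2:6][CH2:2]c1cccc(F)c1`

Which bonds have to be made and broken between H2, O1, C2, C6 and S7 in `C[S@:7](=[O:1])[CH2:6][CH2:2]c1cccc(F)c1>>C[S:7][OH:1].Fc1cccc([CH:2]=[CH2:6])c1`?

As drawn, from left to right, this step is a sulfoxide syn elimination.

H2-O1 forms, H2-C2 breaks and C6-S7 breaks. H2 passes from C2 to O1. C2-C6, drawn single in the reactant, rises to a double bond, and O1-S7, drawn double, drops to a single bond.

What does the starting molecule carry at these atoms? S7 is the sulfur of the sulfoxide, a stereocentre as drawn, and it bears a methyl group, O1 and C6. C6 is a methylene carbon joined to C2. C2 is a methylene carbon as well, holding H2, one further hydrogen and a benzene ring with fluorine meta to the chain.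

What are the two products? One is methanesulfenic acid, in which S7 bears the methyl group and O1, and O1 bears the former H2. The other is meta-fluorostyrene, in which C6 is the methylene end of the alkene and C2 holds one hydrogen and the fluorinated ring.

The zero of every barrier is the reactant at its lowest located minimum; a solvent model enters by single points alone, on the geometries optimised in the gas phase; one level serves throughout, B3LYP-D3(BJ)/def2-SVP, and the energies are electronic.

This step's barrier stands at 23.3 kcal/mol in the gas phase and at 24.3 kcal/mol in a conductor-like polarizable continuum model of toluene; the shift with the change of medium is +1.0 kcal/mol.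

In the class as counted, 106 steps, the shift of the barrier has +1.1 kcal/mol as its median and +0.4 kcal/mol to +1.6 kcal/mol as the span of eight in ten; this step is one of the counted; it lies within that span.

Turning to a further step of this class, the barrier in the conductor-like model of toluene is estimated as the one in the gas phase plus 1.1 kcal/mol; that estimate has a margin of 0.7 kcal/mol (so far does the span reach from its median); that margin is on the change of medium alone; with 0.7 kcal/mol of margin on 1.1 kcal/mol, eight cases of ten share the sign of the shift, while its size runs from +0.4 kcal/mol to +1.6 kcal/mol.

Carried out on this step, the rule gives 23.3 kcal/mol plus 1.1 kcal/mol, that is 24.4 kcal/mol; in the conductor-like model of toluene the calculation finds 24.3 kcal/mol, and that leaves 0.1 kcal/mol, inside the margin; had nothing been added, 1.0 kcal/mol would lie between the two. This step's gas-phase barrier is better taken from ωB97M-V/def2-TZVP, which on the same geometries gives 34.1 kcal/mol.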